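Which bonds have to be made and broken in `c1ccc([C:2]#[N+:7][CH2-:3])cc1.C=[C:8]=[CH2:9]>>C=[C:8]1[C:2](c2ccccc2)=[N:7][CH2:3][CH2:9]1`? Two bonds form, C2-C8 and C3-C9, and none breaks outright, while C8-C9 drops to a single bond and C2-N7 drops from a triple to a double bond. The central carbon of `C=[C:8]=[CH2:9]`, C8, becomes bonded to C2, the carbon that carries the phenyl group. The end carbon C9 becomes bonded to the methylene carbon C3.

What ring comes out of this? In `C=[C:8]1[CH2:9][CH2:3][N:7]=[C:2]1c1ccccc1`, the atoms C2, N7, C3, C9 and C8 make up a five-membered ring, and C8 keeps a double bond to the unlabelled methylene carbon outside the ring. As drawn, from left to right, this step is a 1,3-dipolar cycloaddition of a nitrile ylide to an alkene.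

Where does the saddle point of this step come from? It and the minima on both sides were optimised at B3LYP-D3(BJ)/def2-SVP, and each other level here is a single point on those geometries. The level is B3LYP-D3(BJ)/def2-SVP in the gas phase, the energies are given in electronic energy and a barrier is counted from the separated molecules, unless something else is named.

How far does the barrier differ from level to level, and in which direction at each one? Begin at B3LYP/6-31G(d), then pass to B3LYP-D3(BJ)/6-31G(d). In electronic energy in the gas phase, the change from B3LYP-D3(BJ)/def2-SVP to B3LYP/6-31G(d)//B3LYP-D3(BJ)/def2-SVP raises the barrier, counted from the separated molecules, by 5.2 kcal/mol. Next, in electronic energy in the gas phase, the change from B3LYP-D3(BJ)/def2-SVP to B3LYP-D3(BJ)/6-31G(d)//B3LYP-D3(BJ)/def2-SVP lowers the barrier, counted from the separated molecules, by 1.1 kcal/mol. Then come PBE0-D3(BJ)/def2-SVP and PBE0-D3(BJ)/def2-TZVP, in that order. For the first of these two, in electronic energy in the gas phase, the change from B3LYP-D3(BJ)/def2-SVP to PBE0-D3(BJ)/def2-SVP//B3LYP-D3(BJ)/def2-SVP moves the barrier, counted from the separated molecules, by 0.9 kcal/mol: the two values count as about the same. For the second, in electronic energy in the gas phase, the change from B3LYP-D3(BJ)/def2-SVP to PBE0-D3(BJ)/def2-TZVP//B3LYP-D3(BJ)/def2-SVP moves the barrier, counted from the separated molecules, by 0.2 kcal/mol: the two values count as about the same.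

What are the barriers themselves, in the same order of levels? On the geometries optimised at B3LYP-D3(BJ)/def2-SVP, the saddle point's and those of the minima on both sides, the barrier in electronic energy above the separated molecules in the gas phase comes to 5.4 kcal/mol at B3LYP-D3(BJ)/def2-SVP, 10.6 kcal/mol at B3LYP/6-31G(d), 4.3 kcal/mol at B3LYP-D3(BJ)/6-31G(d), 4.5 kcal/mol at PBE0-D3(BJ)/def2-SVP and 5.6 kcal/mol at PBE0-D3(BJ)/def2-TZVP.

And what lies between the two sides of the reaction? At the level of the geometries, the step has a -83.5 kcal/mol reaction energy in electronic energy between the separate, relaxed molecules of the two sides at B3LYP-D3(BJ)/def2-SVP in the gas phase. The first single point carries a -80.0 kcal/mol reaction energy in electronic energy between the separate, relaxed molecules of the two sides at B3LYP/6-31G(d)//B3LYP-D3(BJ)/def2-SVP in the gas phase, and the second carries a -87.0 kcal/mol reaction energy in electronic energy between the separate, relaxed molecules of the two sides at B3LYP-D3(BJ)/6-31G(d)//B3LYP-D3(BJ)/def2-SVP in the gas phase. The two other single points carry a -93.4 kcal/mol reaction energy in electronic energy between the separate, relaxed molecules of the two sides at PBE0-D3(BJ)/def2-SVP//B3LYP-D3(BJ)/def2-SVP in the gas phase and a -89.8 kcal/mol reaction energy in electronic energy between the separate, relaxed molecules of the two sides at PBE0-D3(BJ)/def2-TZVP//B3LYP-D3(BJ)/def2-SVP in the gas phase.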